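Bonds to make and break, read off `C1C[C:9](=[O+:2][O-:8])C1>>C1C[C:9]2(C1)[O:8][O:2]2`: C9-O8 forms, C9-O2 drops to a single bond, and no drawn bond breaks outright.

As drawn, from left to right, this step is a closure of a carbonyl oxide to a dioxirane.

The left side is the carbonyl oxide: a four-membered carbon ring with C9 as one of its members, and C9 doubly bonded to O2. O2 carries the formal plus charge and is singly bonded to the terminal O8, which carries the formal minus charge. The right side is the dioxirane: C9, O8 and O2 make up a three-membered ring, and neither oxygen carries a formal charge. C9 is now a spiro atom, shared by the three-membered ring and the four-membered ring. Beyond the oxygens, C9 bears two ring methylene carbons and no hydrogen. O2 and O8 have no substituents.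

The geometries come from B3LYP-D3(BJ)/def2-SVP and stay the same at both levels; electronic energies in the gas phase are used throughout; reaction energies are differences between the reactant and the product, each at its lowest located minimum. From B3LYP-D3(BJ)/def2-SVP to B3LYP-D3(BJ)/def2-TZVP this step's reaction energy goes from -21.7 kcal/mol to -19.3 kcal/mol: a shift of +2.4 kcal/mol. In this class, with 32 steps counted, the shift has its median at +2.0 kcal/mol; +1.1 kcal/mol to +2.6 kcal/mol holds eight of ten; this step is among those counted and lies inside that span. On a further step of the class, add 2.0 kcal/mol to the value at B3LYP-D3(BJ)/def2-SVP, and the result estimates that step's reaction energy at B3LYP-D3(BJ)/def2-TZVP, usually to within 0.9 kcal/mol (how far that span reaches from its median); that margin is on the change of level alone. On this step: -21.7 kcal/mol plus 2.0 kcal/mol gives -19.7 kcal/mol; the value computed at B3LYP-D3(BJ)/def2-TZVP is -19.3 kcal/mol; the two values lie 0.4 kcal/mol apart, inside the margin; the rule aside, 2.4 kcal/mol separates the value at B3LYP-D3(BJ)/def2-SVP from the value at B3LYP-D3(BJ)/def2-TZVP.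

How often such an estimate holds was counted on some computed cases of the class; for further cases it may hold less often.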